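`C[C:3]1(C)[N:9]=[N:5][C:4](COC(F)(F)F)(COC(F)(F)F)[S:7]1`

In the five-membered ring of the reactant, C3 carries two methyl groups and C4 carries two trifluoromethoxymethyl groups. S7 bridges these two carbons. On the other side of the ring, N9 and N5 are joined by a double bond, with N9 attached to C3 and N5 attached to C4. The reaction as drawn is `C[C:3]1(C)[N:9]=[N:5][C:4](COC(F)(F)F)(COC(F)(F)F)[S:7]1>>C[C:3](C)=[S+:7][C-:4](COC(F)(F)F)COC(F)(F)F.[N:9]#[N:5]`. The step drawn here, read from left to right, is a loss of dinitrogen from a 2,5-dihydro-1,3,4-thiadiazole to a reactive thiocarbonyl ylide, which goes on to a thiirane in the Barton-Kellogg olefination. Two ring bonds break, C3-N9 and N5-C4. C3-S7 rises to a double bond, and the drawn product joins N9 and N5 by a triple bond. In the ylide as drawn, S7 bears the positive formal charge and C4 the negative one.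

From the structures the forecaster reasoned that both ring bonds would go in a single event through one transition state, so the path should run in one stage. The forecaster expected C3 to build up positive character, with the methyl groups and the sulfur lone pair to stabilize it. C4 would become the carbanion-like end under the inductive pull of its substituents. The forecaster concluded that C3-N9 should loosen before N5-C4 would give way. A strongly exothermic loss of dinitrogen should place the transition state before the midpoint, and a high-energy ylide should pull it back toward the middle. The forecaster concluded that the transition state would be central. For the barrier the forecaster reasoned from a ring that should be thermally fragile yet need mild heating.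

The path can now be followed from the reactant end. What follows is electronic energy at B3LYP-D3(BJ)/def2-SVP in the gas phase wherever nothing else is named, with each barrier counted from the minimum at the reactant end of the path. By bond order is meant the Wiberg bond order in the IAO basis, by charge the IAO charge. Take C3-N9 and N5-C4: at 25% of the stretch of the path in which the bonds change the electronic energy at B3LYP-D3(BJ)/def2-SVP in the gas phase is 21.0 kcal/mol above the minimum at the reactant end of the path, with C3-N9 at 1.56 Å (bond order 0.87), N5-C4 at 1.97 Å (0.63).

How many stages does the path have? The blind forecast that the path would run in one stage holds: the path runs in one stage.

Where does the transition state lie? The transition state lies at 46% of the stretch of the path in which the bonds change. The blind forecast that the transition state would be central holds: judged by how far the bond changes have come at the transition state, 55% on average (under 40% early, over 60% late), the transition state is central; the per cent of the stretch says where it lies on the way, which is another measure.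

Do the two bonds to nitrogen change one after the other? The blind forecast that C3-N9 would change before N5-C4 along the path is one that the numbers lean against: they put N5-C4 ahead early on, though not by enough on every measure for a firm call.

How high is the climb? The calculation gives a 32.5 kcal/mol barrier in electronic energy above the minimum at the reactant end of the path at ωB97M-V/def2-TZVP//B3LYP-D3(BJ)/def2-SVP in the gas phase. Beside it the calculation places a 27.9 kcal/mol barrier in electronic energy above the minimum at the reactant end of the path at B3LYP-D3(BJ)/def2-SVP in the gas phase. The blind forecast of 28.0 kcal/mol for the barrier in electronic energy above the minimum at the reactant end of the path at B3LYP-D3(BJ)/def2-SVP in the gas phase was 0.1 kcal/mol too high, which counts as a hit.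

Then C3-N9 and N5-C4 come up again: at 99% of the stretch of the path in which the bonds change the electronic energy at B3LYP-D3(BJ)/def2-SVP in the gas phase is 13.2 kcal/mol above the minimum at the reactant end of the path, with C3-N9 at 2.61 Å (bond order 0.05), N5-C4 at 2.68 Å (0.06). At 99% of that stretch the path is not yet at its end: the energy there lies 7.6 kcal/mol above the minimum at the product end of the path. The step comes out with a 5.6 kcal/mol reaction energy in electronic energy between the minima at the two ends of the path at B3LYP-D3(BJ)/def2-SVP in the gas phase.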